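Which bonds have to be made and broken between the labelled atoms in `C/[N+:2]([CH2-:3])=[CH:9]\C#N.CC(=O)[C:6](C)=[CH2:7]>>CC(=O)[C@@:6]1(C)[CH2:3][N:2](C)[C@H:9](C#N)[CH2:7]1`, and what does the calculation say about the barrier of this step?

Two bonds have to be made, C9-C7 and C3-C6, and two drawn double bonds give way to them: C9-N2 and C7-C6 each drop to a single bond. As drawn, from left to right, this step is a 1,3-dipolar cycloaddition of an azomethine ylide to an alkene.

Let us take the molecules one at a time, beginning with `[CH2-:3]/[N+:2](C)=[CH:9]/C#N`. Its carbon C3 is a methylene end with a formal negative charge, bonded to N2. N2 carries a formal positive charge and a methyl group, and it is double-bonded to C9. C9 bears one hydrogen and the cyano group, and across the double bond that cyano group stands on the side of the methyl group, opposite C3.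

The partner, `[CH2:7]=[C:6](C)C(C)=O`, has its double bond between C7 and C6. C7 is a methylene end with two hydrogens. C6 is the substituted end: it bears a methyl group and an acetyl group, whose carbonyl carbon is joined directly to C6.

The labels give the pairing of the ends: C3 bonds to C6, and C9 bonds to C7. At the saddle point the reacting atoms C3, N2, C9, C7 and C6 form a ring of five atoms, and the calculation has that transition state exo, with the acetyl group's carbonyl s-cis to the C7-C6 double bond.

What is new in `CC(=O)[C@:6]1(C)[CH2:7][C@@H:9](C#N)[N:2](C)[CH2:3]1` is a five-membered pyrrolidine ring, closed by the two new bonds. The formal charges are gone, N2 is a neutral amine nitrogen, C6 is a quaternary carbon, and C6 and C9 are drawn as stereocentres.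

Gas phase, electronic energies, barriers from the complex of the two partners; the geometries come from B3LYP-D3(BJ)/def2-SVP. The barriers here count from the complex to which the two molecules first bind: at B3LYP-D3(BJ)/def2-SVP it lies 7.2 kcal/mol below them, and from them the barrier would read -4.7 kcal/mol, a negative number. Keep basis-set superposition in mind: with a double-zeta basis, partners that sit close use each other's basis functions, so the complex and the saddle point both come out a few kcal/mol too low relative to the separated molecules. 2.5 kcal/mol at B3LYP-D3(BJ)/def2-SVP, 3.5 kcal/mol at ωB97M-V/def2-TZVP: this step's barrier moves by +1.0 kcal/mol between the two. The class's own record, 308 steps computed alike: a median move of +1.5 kcal/mol, eight of ten from +0.4 kcal/mol to +2.5 kcal/mol: this step lies inside that span. For a next step of this class computed alike: add the class's median to the barrier at B3LYP-D3(BJ)/def2-SVP and allow for 1.1 kcal/mol: in eight of ten or more of these steps the sum lay that near the barrier at ωB97M-V/def2-TZVP. For this step the sum is 4.0 kcal/mol and the barrier at ωB97M-V/def2-TZVP 3.5 kcal/mol: 0.5 kcal/mol apart, within the allowance; with nothing added the two barriers lie 1.0 kcal/mol apart; this step is one of the 308 steps counted.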